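Which way is the barrier of this step corrected, how far, and what margin do I keep on a further step of its class?

In `CC(C[CH2:8][CH2:7][NH2:9])=[C:3]=[NH:4]>>CC1=[C:3]([NH2:4])[CH2:8]C1.[NH:9]=[CH2:7]` the bonds change in a ring of six reacting atoms at the saddle point: C8, C3, N4, H9, N9 and C7. The class of this step gathers steps that start from one molecule, drawn from two public data sets and recomputed at one level, in each of which, as here, a carbon-carbon bond forms, a hydrogen-nitrogen bond forms, a carbon-carbon bond breaks, a hydrogen-nitrogen bond breaks, a carbon-nitrogen single bond becomes a double bond and a carbon-nitrogen double bond becomes a single bond. The class takes in which changing bonds share an atom and leaves out all else in a structure; in size the members go up to 10 non-hydrogen atoms.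

The reactant is one open chain with a ketenimine at one end and a primary amine at the other. C3 is the central carbon of the ketenimine: it carries a double bond to N4, which bears one hydrogen, and a double bond to a carbon bearing a methyl group. The chain on that carbon is an unlabelled methylene, then C8 and C7, both methylenes, then N9, the amine nitrogen with its two hydrogens, one of them H9. C8-C3 forms and C7-C8 breaks. N9-H9 breaks and N4-H9 forms. C7-N9 rises to a double bond and N4-C3 drops to a single bond. The products are methanimine, made of C7 and N9, and a cyclobutene: the new bond C8-C3 closes a four-membered ring, and C3 now bears an amino group, with N4 as its nitrogen.

Both barriers count from the minimum at the reactant end of the path, at B3LYP-D3(BJ)/def2-SVP in the gas phase, with geometries and harmonic frequencies of that level; in this class one molecule passes through the saddle point. The zero-point energy is the vibrational energy left at absolute zero; the saddle point's share less the starting point's is added to the electronic barrier. -4.8 kcal/mol: that is the correction of this step, whose barrier is 74.1 kcal/mol in electronic energy and 69.3 kcal/mol with zero-point energy. 39 steps of the class are counted: their median correction is -3.5 kcal/mol, and four of five run from -4.8 kcal/mol to -2.6 kcal/mol; this step's correction lies at the lower end of that range. A margin of 1.3 kcal/mol around the electronic barrier less 3.5 kcal/mol took in at least four in five of these steps: keep it for a further step. Tried on this step: 74.1 kcal/mol with 3.5 kcal/mol taken off comes to 70.6 kcal/mol; the calculation gives 69.3 kcal/mol: 1.3 kcal/mol off, inside the margin. B3LYP-D3(BJ)/def2-SVP puts this step's electronic barrier too low: on the same geometries ωB97M-V/def2-TZVP gives 82.8 kcal/mol.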